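On seeing the structures, the forecaster thought at once about the two sides of the reaction. Drawn out, the step is `c1c([cH:1][cH:7][c:3](c1C)N(Cc1nnn(-c2/c(oc3ccccc3c2)=N/[H])c1)C1C(=O)c2ccccc2C(=O)C=1)C.F[C:9](F)F>>C1(=O)C=C(N([C:3]2[C@H:7]([C:9](F)(F)F)[CH:1]C(=CC=2C)C)Cc2nnn(-c3/c(=N/[H])oc4c(c3)cccc4)c2)C(=O)c2c1cccc2`.

In kind, the step is an addition of a small carbon radical to a carbon of a six-membered aromatic ring.

The new bond C7-C9 forms at a ring carbon that bears a hydrogen and stands between C1 and C3. C3 bears the nitrogen, and two methyl groups sit on the same ring.

How easy should this addition be? The forecaster reasoned that the trifluoromethyl radical was strongly electrophilic and reactive. It expected a clearly exothermic step, since the new carbon-carbon bond should be fairly strong. The forecaster judged that C7 was open to attack. The two methyl groups and the nitrogen were expected to enrich the ring with electrons and favour charge flow toward the radical.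

Where should the unpaired electron go? The forecaster reasoned that it would spread over C1, C3 and one further ring carbon. The nitrogen lone pair should give some help at C3. That help was expected to be partial, since the lone pair should also be drawn into the quinone-like unit.

How high should the barrier be? The forecaster argued that the electron-giving groups should bring it somewhat below the barrier for the same radical on plain benzene. Attraction during the approach might bring the energy down further.

How long should the new bond be at the transition state? The forecaster expected an early transition state. The forming bond should therefore stay long there, well beyond its length in the product.

How high is the barrier in the calculation? For the energies that come next, the zero is the isolated molecules, with gas-phase electronic energy. The origin of both energies and geometries is OrbMol v2 (a neural network potential).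

The computation gives a 2.7 kcal/mol barrier for this addition. The blind guess of 3.0 kcal/mol for the barrier proved 0.3 kcal/mol too high. The path began from a single starting conformer.

Beside that barrier stands a -24.7 kcal/mol reaction energy between the separate, relaxed molecules of the two sides.

What happens to the ring? Two ring bonds meet at C7, and each turns into a single bond in the drawn product.

The geometry has C1-C7 of length 1.38 Å at the path's start and C7-C3 measuring 1.39 Å at the start of the path. Next come C1-C7 measuring 1.41 Å at the saddle point and C7-C3 measuring 1.41 Å at the saddle point. Then come C1-C7 measuring 1.50 Å at the end of the path and C7-C3 measuring 1.51 Å at the product end of the path.

What of the new bond? The optimised structures have C7-C9 measuring 1.53 Å in the path's last minimum and C7-C9 measuring 2.19 Å in the transition state. The forecast of 2.35 Å for C7-C9 lay 0.16 Å too long. The potential was trained to match ωB97M-V/def2-TZVPD. To agree with DFT on steps of this kind, the energy of the separated reactants was raised by four tenths of a kcal/mol.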